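`CC(C)(C)/[C:4](C)=[S+:3]/[O-:8].CC(=O)[C:1]#[CH:2]`

You are looking for C4-C2 and O8-C1, the bonds to be made in this reaction: `CC(C)(C)/[C:4](C)=[S+:3]/[O-:8].CC(=O)[C:1]#[CH:2]>>CC(=O)[C:1]1=[CH:2][C@@:4](C)(C(C)(C)C)[S:3][O:8]1`. As drawn, from left to right, this step is a 1,3-dipolar cycloaddition of a sulfine (a thiocarbonyl oxide) to an alkyne. This sulfine has two forms, and this step starts from the one with the larger group on carbon across from the oxygen; its barrier and reaction energy count from that form alone.

Start with the sulfine. What sits at C4? A methyl group and a tert-butyl group, and C4 is double-bonded to S3, which carries a formal plus charge, while O8 on S3 carries a formal minus charge. Now the alkyne: C1 bears an acetyl group, C2 bears a hydrogen, and a triple bond joins the two. Which end bonds to which atom? C4 forms its new bond to C2, the end with the hydrogen, and O8 forms its new bond to C1, the end with the acetyl group. No bond is drawn as breaking. C4-S3 drops to a single bond, and C2-C1 drops to a double bond. What do you get? A five-membered ring of C1, C2, C4, S3 and O8, drawn with no formal charges. And C4? It carries four different groups, namely methyl, tert-butyl, C2 and S3, and it is drawn with a defined configuration.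

Each barrier stands above the separated molecules; all barriers rest on electronic energies from B3LYP-D3(BJ)/def2-SVP; nothing was optimised in a solvent model: the gas-phase geometries are kept, and the energy in such a model is computed on them as they are. This step has a barrier of 9.9 kcal/mol in the gas phase and one of 12.3 kcal/mol in a conductor-like polarizable continuum model of acetonitrile; that makes a shift of +2.4 kcal/mol. Among the steps counted for the class, 695 in all, the median of the shifts is +3.1 kcal/mol, and +1.5 kcal/mol to +4.2 kcal/mol is the span of eight in ten; this step is one of the counted; it lies within that span. If a further step of this class is in question, to get the barrier in the conductor-like model of acetonitrile, add 3.1 kcal/mol to the one in the gas phase; the margin on that is 1.6 kcal/mol, the span's greatest distance from the median; the margin speaks of the shift alone and leaves open whether the continuum model is right; more than half of the median shift is margin here (1.6 kcal/mol of 3.1 kcal/mol): the direction carries to a further step, the size much less so. With this step's own numbers the rule reads 9.9 kcal/mol plus 3.1 kcal/mol, or 13.0 kcal/mol, while the conductor-like model of acetonitrile gives 12.3 kcal/mol, a distance of 0.7 kcal/mol, inside the margin; with nothing added the gap would be 2.4 kcal/mol. The def2-SVP basis is too small for the bonds of oxidised sulfur. With the geometries unchanged, a better level, ωB97M-V/def2-TZVP, gives this step a gas-phase barrier of 20.8 kcal/mol.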